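`C=C/[CH:7]=[N+:5](/C)[CH2-:2].COCC[C:4]#[CH:9]`

Start with the ring of five reacting atoms at the saddle point, C7, N5, C2, C4 and C9, and find those atoms in the reaction as drawn: `C=C/[CH:7]=[N+:5](/C)[CH2-:2].COCC[C:4]#[CH:9]>>C=C[C@@H:7]1[N:5](C)[CH2:2][C:4](CCOC)=[CH:9]1`. The step drawn here, read from left to right, is a 1,3-dipolar cycloaddition of an azomethine ylide to an alkyne. What are the two molecules? The ylide is a chain of three atoms, C7, N5 and C2. C7 carries one hydrogen and a vinyl group and is double-bonded to N5. N5 carries a methyl group and the formal positive charge, and C2 is a methylene end with the formal negative charge. The alkyne has its triple bond between C4 and C9: C9 is the terminal carbon with its hydrogen, and C4 carries a methoxyethyl chain. Which bonds change? C7-C9 forms and C2-C4 forms. C7-N5 drops to a single bond, and C9-C4 drops to a double bond. What is new in the product? You now have a closed ring with a neutral nitrogen, N5, in it. Both formal charges are gone, and C7 is a stereocentre, drawn with one configuration.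

The two barriers are taken from the separated molecules; one level serves throughout, B3LYP-D3(BJ)/def2-SVP in the gas phase, for geometries and harmonic frequencies too; in this class two molecules meet at the saddle point. At absolute zero the vibrations still hold energy, the zero-point energy; its change up to the saddle point corrects the electronic barrier. A barrier of 3.5 kcal/mol with zero-point energy stands beside this step's electronic barrier of 2.1 kcal/mol: the correction is +1.4 kcal/mol. Four in five corrections among 209 counted steps of this class fall between +0.7 kcal/mol and +1.6 kcal/mol; the median is +1.2 kcal/mol; the step told here lies inside that range. For a further step of the class: its electronic barrier plus 1.2 kcal/mol, margin 0.5 kcal/mol: enough in at least four of five counted steps. Tried on this step: 2.1 kcal/mol and 1.2 kcal/mol add up to 3.3 kcal/mol; the calculation gives 3.5 kcal/mol: 0.2 kcal/mol off, inside the margin.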